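Two bonds have to be made in `C[CH:7]=[N+:9]=[N-:8].C1COC([C:2]#[N:6])O1>>C[C@@H:7]1[N:9]=[N:8][N:6]=[C:2]1C1OCCO1`, C7-C2 and N8-N6, and the multiple bonds C7-N9 and C2-N6 each have to give up one of their links while their atoms stay joined.

The step drawn here, read from left to right, is a 1,3-dipolar cycloaddition of a diazo compound to a nitrile.

What is the diazo partner? It is diazoethane, `C[CH:7]=[N+:9]=[N-:8]`. Carbon C7 carries a methyl group and one hydrogen and is drawn with a double bond to N9. N9 bears the formal positive charge and stands in the middle of the chain of three atoms. It is double-bonded in turn to the terminal N8, which bears the formal negative charge.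

What is the nitrile? `C1COC([C:2]#[N:6])O1` has a dioxolane ring, a saturated ring of five atoms with two oxygens and three carbons. The cyano carbon C2 is attached to the ring carbon between the two oxygens, and that ring carbon also carries one hydrogen. C2 is triple-bonded to N6, which is bonded to nothing else.

Which ends meet? Carbon C7 of the diazo partner meets the cyano carbon C2, and the terminal N8 meets N6. N9 gains no new partner.

What becomes of the multiple bonds? C7-N9 drops to a single bond. C2-N6 drops to a double bond. N9 and N8 are drawn doubly bonded on both sides of the arrow.

What is new in the product? `C[C@@H:7]1[N:9]=[N:8][N:6]=[C:2]1C1OCCO1` holds a new ring of five atoms, made of C7, N9, N8, N6 and C2, and it bears no formal charges. C7 now bears the methyl group, one hydrogen, N9 and C2, and it is drawn as a stereocentre. C2 keeps the dioxolane ring as its substituent.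

Barriers from the separated molecules, in electronic energy, in the gas phase, on geometries optimised at B3LYP-D3(BJ)/def2-SVP. This step's barrier reads 10.7 kcal/mol at B3LYP-D3(BJ)/def2-SVP and 14.5 kcal/mol at ωB97M-V/def2-TZVP, a move by +3.8 kcal/mol. In its class, 44 steps computed alike, the same change comes to +3.5 kcal/mol in the median and to between +2.9 kcal/mol and +6.3 kcal/mol in eight of ten: this step lies inside that span. A next step of this class computed alike: its barrier at B3LYP-D3(BJ)/def2-SVP plus the class's median, give or take 2.8 kcal/mol, is what to expect at ωB97M-V/def2-TZVP: it held in eight of ten or more of these steps. This step's own sum, 14.2 kcal/mol, misses its barrier at ωB97M-V/def2-TZVP by 0.3 kcal/mol: within the allowance; without the median added the miss is 3.8 kcal/mol; this step is one of the 44 steps counted.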